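As drawn, `C[Si](C)(C)[C:5]#[N+:8][O-:1].O=C[C:3](Cl)=[CH2:2]>>C[Si](C)(C)[C:5]1=[N:8][O:1][C@:3](Cl)(C=O)[CH2:2]1` places a trimethylsilyl group on C5, the carbon of the nitrile oxide, and both a chlorine atom and a formyl group on C3 of the alkene, whose other alkene carbon, C2, is a methylene end. The step drawn here, read from left to right, is a 1,3-dipolar cycloaddition of a nitrile oxide to an alkene. The left side holds two molecules. The first is trimethylsilyl nitrile oxide: C5 is triple-bonded to N8, which bears a formal positive charge and is bonded to O1, which bears a formal negative charge. The second is an aldehyde in which C3, the carbon bearing the formyl group, is double-bonded to C2. The right side holds one neutral molecule, an isoxazoline, with a ring of five atoms: C5, N8, O1, C3 and C2. Two bonds form: C5-C2 joins the nitrile oxide carbon to the methylene end, and O1-C3 joins the oxygen to the carbon bearing chlorine. C2-C3 drops to a single bond. C5-N8 is drawn triple on the left and double on the right. No pair of atoms bonded on the left is separated on the right. C3 has four different neighbours in the product and is drawn with a defined configuration. The comparison is of electronic energies in the gas phase; one set of geometries, optimised at B3LYP-D3(BJ)/def2-SVP, serves both levels; reaction energies are differences between the separate, relaxed molecules of the two sides. This step's reaction energy is -29.8 kcal/mol at B3LYP-D3(BJ)/def2-SVP and -35.9 kcal/mol at ωB97M-V/def2-TZVP; the shift is -6.1 kcal/mol. Over 1,539 counted steps of this class, shifts run from -9.6 kcal/mol to -5.8 kcal/mol in eight cases of ten, with a median of -7.2 kcal/mol; among those counted, this step lies inside that span. As to a further step of the class, the class's rule gives its reaction energy at ωB97M-V/def2-TZVP as the one at B3LYP-D3(BJ)/def2-SVP less 7.2 kcal/mol, give or take 2.4 kcal/mol (how far the span above reaches from its median); that margin is on the change of level alone. On this step: -29.8 kcal/mol less 7.2 kcal/mol gives -37.0 kcal/mol, against -35.9 kcal/mol at ωB97M-V/def2-TZVP; 1.1 kcal/mol apart, inside the margin.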